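`C[CH:1]=[C:7]=O.N[C:2](O)=[O:5]`

Four atoms make up the ring in which the bonds change: C1, C7, O5 and C2. In the ketene `C[CH:1]=[C:7]=O`, C1 carries a methyl group and a hydrogen and is doubly bonded to C7, which in turn is doubly bonded to its own oxygen. In the second partner `N[C:2](O)=[O:5]`, C2 carries an amino group and a hydroxyl group and is doubly bonded to O5.

The product `C[CH:1]1[C:7](=O)[O:5][C:2]1(N)O` is a ring of four atoms. C1-C2 forms, and C7-O5 forms. C1-C7 drops to a single bond, and C2-O5 drops to a single bond. The oxygen outside the ring stays doubly bonded to C7, and the amino and hydroxyl groups stay on C2.

The drawn structures leave several things open. How far has each of the two new bonds come at a given place on the path? Where on the path does the transition state lie? How high is the barrier, and do the bonds change in one stage or in several?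

Two conventions are needed to read what comes. For the bonds, the charges are IAO charges and the bond orders are of Wiberg's kind, in the IAO basis. For the energies, barriers are counted from the complex of the two partners; unless something else is named they are given in electronic energy, in the gas phase, at B3LYP-D3(BJ)/def2-SVP.

What do the two new contacts look like on the reactant side of the path? The atoms to watch are C7 with O5 and C1 with C2, and the calculation finds that 23% into the stretch of the path in which the bonds change, the electronic energy at B3LYP-D3(BJ)/def2-SVP in the gas phase stands at 28.1 kcal/mol above the complex of the two partners; C1-C2 is 2.58 Å long (bond order 0.03), C7-O5 is 1.84 Å long (0.30).

Where does each new bond reach the midpoint of its change? According to the calculation, C7-O5 is half changed at 39% of the stretch of the path in which the bonds change, and C1-C2 is half changed at 60% of that stretch.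

Where is the top of the path? The calculation places it so that the transition state comes at 52% of that stretch. How do the two new bonds stand there? At that place, C7-O5 is further along than C1-C2 at the transition state. As for the character of this saddle point, judged by how far the bond changes have come, the transition state is central.

Is there any pause between the changes? The calculation finds that along the path the bonds change in one stage.

How high is the top? The calculation gives a barrier of 39.8 kcal/mol in electronic energy above the complex of the two partners at B3LYP-D3(BJ)/def2-SVP in the gas phase. A second treatment of the energy on the same geometry gives a barrier of 41.0 kcal/mol in electronic energy above the complex of the two partners at ωB97M-V/def2-TZVP//B3LYP-D3(BJ)/def2-SVP in the gas phase.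

What remains is the product side, where the four-membered ring is the thing to look at. Do both of its new edges have the lengths and bond orders of ordinary bonds there, and where does the energy stand? The calculation finds that 97% into the stretch of the path in which the bonds change, the electronic energy at B3LYP-D3(BJ)/def2-SVP in the gas phase stands at 19.6 kcal/mol above the complex of the two partners; C1-C2 is 1.63 Å long (bond order 0.87), C7-O5 is 1.39 Å long (0.99).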